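`CC(=O)/[CH:7]=[CH:9]\[CH:4]=[CH:2]/[CH:8]=[CH2:3]`

The bonds at issue are C3-C7, C8-C2, C4-C9, C3-C8, C2-C4 and C9-C7, and all six are read from the reaction as drawn: `CC(=O)/[CH:7]=[CH:9]\[CH:4]=[CH:2]/[CH:8]=[CH2:3]>>CC(=O)[C@H:7]1[CH2:3][CH:8]=[CH:2][CH:4]=[CH:9]1`. The step drawn here, read from left to right, is a 6 pi electrocyclic ring closure. The reactant is an open chain of six carbons, running C7, C9, C4, C2, C8, C3, with double bonds between C7 and C9, between C4 and C2, and between C8 and C3. Single bonds join C9 to C4 and C2 to C8. One end of the chain, C3, is a methylene end carrying two hydrogens. The other end, C7, carries one hydrogen and an acetyl group, whose carbonyl carbon is bonded directly to C7. C9, C4, C2 and C8 each carry one hydrogen. The double bond between C4 and C2 is drawn cis, with C9 and C8 on the same side, and the double bond between C7 and C9 is drawn with the acetyl group and C4 on the same side. One new bond is needed: C3-C7 forms between the two chain ends. C3-C8, C2-C4 and C9-C7 each drop to a single bond. C8-C2 and C4-C9 each rise to a double bond. The acetyl group stays unchanged as drawn. The product has a new six-membered carbon ring, closed by C3-C7 and holding double bonds at C8-C2 and C4-C9; C3 is a ring methylene, and C7 is a stereocentre bearing hydrogen, the acetyl group, C3 and C9. Geometries from B3LYP-D3(BJ)/def2-SVP; on them electronic energies in the gas phase, barriers from the reactant at its lowest located minimum. Between B3LYP/def2-SVP and B3LYP-D3(BJ)/def2-SVP this step's barrier moves by -4.4 kcal/mol: from 34.3 kcal/mol to 29.9 kcal/mol. Its class, 171 steps computed alike, has a median of -1.5 kcal/mol for that change, with eight of ten from -3.3 kcal/mol to -1.0 kcal/mol: this step lies under the lower end of that span. The barrier at B3LYP/def2-SVP with the class's median added came within 1.8 kcal/mol of the barrier at B3LYP-D3(BJ)/def2-SVP in eight of ten or more of these steps: allow for as much on a next step of the class. This step's own sum, 32.8 kcal/mol, misses its barrier at B3LYP-D3(BJ)/def2-SVP by 2.9 kcal/mol: more than the allowance.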